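The bonds to be made and broken are those of `CC(=O)/[CH:6]=[N+:9](/C)[O-:8].[CH2:3]=[CH2:1]>>CC(=O)[C@H:6]1[N:9](C)[O:8][CH2:1][CH2:3]1`. The step drawn here, read from left to right, is a 1,3-dipolar cycloaddition of a nitrone to an alkene. On the left stand two molecules: a nitrone whose C6 carries an acetyl group and one hydrogen, whose N9 carries a methyl group and a formal positive charge, and whose O8 carries a formal negative charge; and ethene, with two hydrogens on each of C1 and C3. On the right stands one neutral molecule, a five-membered ring with the atom sequence C6, N9, O8, C1, C3. C6-C3 forms, and O8-C1 forms. No atom leaves its partner: C6-N9 drops to a single bond, and C3-C1 drops to a single bond. In the product C6 is a stereocentre as drawn, its four substituents being the acetyl group, a hydrogen, N9 and C3. Both levels are run on one set of geometries, from B3LYP-D3(BJ)/def2-SVP; the comparison is of electronic energies in the gas phase; each reaction energy is taken between the separate, relaxed molecules of the two sides. At B3LYP-D3(BJ)/def2-SVP this step's reaction energy is -28.6 kcal/mol; at B3LYP-D3(BJ)/def2-TZVP it is -22.4 kcal/mol, a shift of +6.2 kcal/mol. Among the 482 steps counted for this class, the median shift is +7.3 kcal/mol and eight of ten fall between +6.2 kcal/mol and +8.4 kcal/mol; this step, one of those counted, lies at the lower end of that span. Given a further step of the class, its reaction energy at B3LYP-D3(BJ)/def2-SVP plus 7.3 kcal/mol stands for the one at B3LYP-D3(BJ)/def2-TZVP, usually to within 1.1 kcal/mol, as far as that span reaches from the median; the margin is on the shift between the two levels alone, not on how accurate either level is. On this step: -28.6 kcal/mol plus 7.3 kcal/mol gives -21.3 kcal/mol, where B3LYP-D3(BJ)/def2-TZVP gives -22.4 kcal/mol, 1.1 kcal/mol away, inside the margin.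

How often such an estimate holds was counted on some computed cases of the class; for further cases it may hold less often.

For steps of this kind the more reliable ωB97M-V/def2-TZVP puts the reaction energy about 12 kcal/mol lower than B3LYP-D3(BJ)/def2-TZVP does, which would make it about -34 kcal/mol for this step.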